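At the transition state of this step, which of two oxygens has the acid proton nearer to it? Here is the reaction, with the reacting atoms labelled: `c1(c(OC)cc([C@]2([CH:4]=[O:11])c3c(cc(cc3)O)OC2)c(OC)c1)O.C1[C:6]([N:5]2[C@@H](CCC2)[C:9](=O)[OH:2])=[CH:7]COC1>>[C@@]1(c2ccc(cc2OC1)O)(c1c(cc(O)c(OC)c1)OC)[C@H:4]([C@@H:7]1/[C:6](=[N+:5]2/CCC[C@H]2[C:9]([O-:2])=O)CCOC1)[OH:11]`

As drawn, the step is an addition of a proline enamine to an aldehyde.

Read the left side with me. The substrate has an aldehyde group, C4 doubly bonded to O11. C4 sits on a quaternary carbon of a five-membered ring that holds one oxygen and is fused to a benzene ring. That quaternary carbon also carries a second benzene ring, with two methoxy groups and a hydroxyl group. What does the partner bring? The pyranone proline enamine has N5 in a five-membered ring and bonded to C6, and C6 is doubly bonded to C7 inside a six-membered ring with one oxygen. The ring carbon next to N5 carries the acid group, where C9 is bonded to O2 and O2 to H2.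

Now compare the two sides. Two bonds form, C4-C7 and O11-H2, and one breaks, H2-O2. C6-C7 turns into a single bond, N5-C6 rises to a double bond, and C4-O11 turns into a single bond. In the product, N5 bears a formal positive charge and O2 a formal negative one.

What do the distances tell you? At the acid group you find an H2-O2 distance of 0.98 Å at the reactant end. Now the transition state: how far apart are the two carbons? You find C4-C7 measuring 2.05 Å at the saddle. And the proton? O11-H2 at the saddle, 1.42 Å, is longer than H2-O2, 1.05 Å. Turn to the product: you see C4-C7 measuring 1.56 Å at the path's end and O11-H2 measuring 1.00 Å at the end of the path.

How far has each bond changed at the saddle point? Note that the bond orders are Wiberg's, from GFN2-xTB. The three bonds that form or break appear with a bond order of 0.38 for C4-C7 in the transition structure, a bond order of 0.19 for O11-H2 and a bond order of 0.64 for H2-O2. What about the enamine unit? It has a bond order of 1.38 for C6-C7 and a bond order of 1.35 for N5-C6. And the aldehyde and acid groups? They show a bond order of 1.47 for C4-O11 and a bond order of 1.24 for O2-C9.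

That leaves the energy. For the numbers ahead, the scale is gas-phase free energy (298 K and 1 atm, Grimme's treatment of low modes), from the two partners' complex, where nothing else is named.

The source of the structures and energies is OrbMol v2 (a neural network potential).

How high is the climb? You are looking at a barrier that comes to 20.7 kcal/mol. And the product? The computation shows a reaction energy that comes to 3.1 kcal/mol from one end of the path to the other. The barrier rests on one starting conformer. The potential approximates ωB97M-V in def2-TZVPD. The energy of the saddle point was lowered by three tenths of a kcal/mol, a correction fitted to DFT on related steps.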